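`CNC(=O)[C:2]([O:3][CH2:6][CH:9]=[CH2:7])=[CH2:4]`

Notes to self, read the drawing carefully. C2 carries three things: the methylamide group through its carbonyl carbon, the ether oxygen O3, and the methylene end C4 by a double bond. O3 links on to C6, a methylene, and C6 leads through C9 to the vinyl end C7.

The step as drawn: `CNC(=O)[C:2]([O:3][CH2:6][CH:9]=[CH2:7])=[CH2:4]>>CNC(=O)[C:2](=[O:3])[CH2:4][CH2:7][CH:9]=[CH2:6]`

As drawn, from left to right, this step is a Claisen-type [3,3]-sigmatropic rearrangement of an allyl vinyl or allyl aryl ether, sulfide or amine.

Reading the bonds off the two sides: C4-C7 forms and O3-C6 breaks. C2-O3 rises to a double bond, and so does C6-C9. C4-C2 drops to a single bond, and so does C9-C7. The six reacting atoms make up the ring of the transition state, and its shape is a boat.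

What would one guess from the structures alone? The forecaster reasoned that the shift would be concerted and pericyclic. The amide carbonyl on C2 was expected to withdraw electron density and to weaken O3-C6, and that should bring the barrier down. The forecaster pictured the boat above the chair because the C4 and C7 methylene ends would eclipse across the forming bond. Trading a carbon-carbon double bond and a carbon-oxygen single bond for a carbon-oxygen double bond and a carbon-carbon single bond should send the step downhill. The forecaster thought that the two adjacent carbonyls of the product would trim that gain. It reasoned that conjugation of the amide with the enol ether double bond would trim it too.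

Now the convention: unless something else is named, an energy here is an electronic energy at ωB97M-V/def2-TZVP on geometries from B3LYP-D3(BJ)/def2-SVP in the gas phase, and a barrier is counted from the reactant at its lowest located minimum.

Start from the bare saddle point, where the calculation finds a 33.3 kcal/mol barrier in electronic energy above the reactant at its lowest located minimum at ωB97M-V/def2-TZVP//B3LYP-D3(BJ)/def2-SVP in the gas phase.

The blind forecast of 30.0 kcal/mol for the barrier in electronic energy above the reactant at its lowest located minimum at ωB97M-V/def2-TZVP//B3LYP-D3(BJ)/def2-SVP in the gas phase was 3.3 kcal/mol too low.

Zero-point energy is the next term, and with it the step shows a 32.1 kcal/mol barrier in electronic energy with zero-point energy above the reactant at its lowest located minimum at ωB97M-V/def2-TZVP//B3LYP-D3(BJ)/def2-SVP in the gas phase.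

The enthalpy of activation is the difference in heat content between the saddle point and the reactant, thermal motion and the pressure-volume term included.

On that footing the step has a 31.7 kcal/mol barrier in enthalpy above the reactant at its lowest located minimum at ωB97M-V/def2-TZVP//B3LYP-D3(BJ)/def2-SVP in the gas phase.

Going from electronic energy to enthalpy at B3LYP-D3(BJ)/def2-SVP in the gas phase lowers the barrier, counted from the reactant at its lowest located minimum, by 1.6 kcal/mol.

Free energy with plain harmonic modes brings a 33.0 kcal/mol barrier in free energy (harmonic, 1 atm) above the reactant at its lowest located minimum at ωB97M-V/def2-TZVP//B3LYP-D3(BJ)/def2-SVP in the gas phase.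

The other standard state gives a 33.0 kcal/mol barrier in free energy (harmonic, 1 M) above the reactant at its lowest located minimum at ωB97M-V/def2-TZVP//B3LYP-D3(BJ)/def2-SVP in the gas phase.

Treating the low modes differently yields a 32.8 kcal/mol barrier in free energy (low modes after Grimme, 1 atm) above the reactant at its lowest located minimum at ωB97M-V/def2-TZVP//B3LYP-D3(BJ)/def2-SVP in the gas phase.

Its partner in the other standard state is a 32.8 kcal/mol barrier in free energy (low modes after Grimme, 1 M) above the reactant at its lowest located minimum at ωB97M-V/def2-TZVP//B3LYP-D3(BJ)/def2-SVP in the gas phase.

Going from electronic energy to free energy (low modes after Grimme, 1 atm) at B3LYP-D3(BJ)/def2-SVP in the gas phase moves the barrier, counted from the reactant at its lowest located minimum, by 0.5 kcal/mol, which counts as about the same.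

Now where the step leads.

The path closes with a -19.7 kcal/mol reaction energy in electronic energy between the minima at the two ends of the path at ωB97M-V/def2-TZVP//B3LYP-D3(BJ)/def2-SVP in the gas phase.

The step also has a -19.7 kcal/mol reaction energy in electronic energy between the separate, relaxed molecules of the two sides at ωB97M-V/def2-TZVP//B3LYP-D3(BJ)/def2-SVP in the gas phase.

The path also carries a -19.5 kcal/mol reaction energy in electronic energy between the minima at the two ends of the path at B3LYP-D3(BJ)/def2-SVP in the gas phase.

The blind forecast of -17.0 kcal/mol for the reaction energy in electronic energy between the separate, relaxed molecules of the two sides at ωB97M-V/def2-TZVP//B3LYP-D3(BJ)/def2-SVP in the gas phase was 2.7 kcal/mol too high.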